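Let us start with what the drawing tells us. The reactant is `[H]/N=C(\O)C(=C)C(N)=O`, and with labels it is `[H]/[N:5]=[C:4](\O)[C:1](=C)[C:2](N)=O`. C1 is the carbon in the middle: it carries a terminal methylene group through a double bond, it is joined to C2, and it is joined to C4. C2 is a carbonyl carbon with an amino group on it. C4 bears a hydroxyl group and is doubly bonded to N5, which carries one hydrogen. The product is `C=[C:1]=[C:4](O)[NH:5][C:2](N)=O`. There the carbamoyl carbon sits on nitrogen, and C1 stands between two double bonds.

So the bookkeeping is short. C2-N5 forms. C2-C1 breaks. C4-C1 rises to a double bond, and C4-N5 drops to a single bond. The reacting atoms C1, C2, N5 and C4 make up a ring of four atoms at the transition state.

What would one expect from the structures alone? The forecaster reasoned that the lone pair on N5 would attack the carbonyl carbon C2. It reasoned that C2 would become tetrahedral and that the link to C1 would weaken only then. The new bond was therefore expected to run ahead of the old one, with the path expected to show two distinguishable stages over a single saddle point. The forecaster thought that the product would lie above the reactant, so the saddle point should sit toward the product side. For the height of the climb the forecaster reasoned from the small ring, from the disturbed conjugation of the amide at C2 and from the expected energy cost of the product.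

Now we walk the path, and we need our conventions on the board. For the energies, the level is B3LYP-D3(BJ)/def2-SVP in the gas phase and the energies are given in electronic energy, unless something else is named; a barrier is counted from the minimum at the reactant end of the path. For the bonds, by bond order is meant the Wiberg bond order in the IAO basis.

We look at the two atoms that have to meet, C2 and N5, and at the link from C2 to C1, at the start of the stretch: 1% into the stretch of the path in which the bonds change, the electronic energy at B3LYP-D3(BJ)/def2-SVP in the gas phase stands at 26.8 kcal/mol above the minimum at the reactant end of the path; C2-N5 is 2.29 Å long (bond order 0.05), C2-C1 is 1.60 Å long (0.88).

Where is the top? In the calculation the transition state lies at 46% of the stretch of the path in which the bonds change. The climb to it comes out as a barrier of 67.5 kcal/mol in electronic energy above the minimum at the reactant end of the path at B3LYP-D3(BJ)/def2-SVP in the gas phase. Beside it, on the same geometries, stands a barrier of 67.2 kcal/mol in electronic energy above the minimum at the reactant end of the path at ωB97M-V/def2-TZVP//B3LYP-D3(BJ)/def2-SVP in the gas phase. On that height, the blind forecast of 44.0 kcal/mol for the barrier in electronic energy above the minimum at the reactant end of the path at B3LYP-D3(BJ)/def2-SVP in the gas phase lies 23.5 kcal/mol under the calculated value.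

Next we look at the same two bonds in the middle of the stretch, just past the top: 50% into the stretch of the path in which the bonds change, the electronic energy at B3LYP-D3(BJ)/def2-SVP in the gas phase stands at 67.1 kcal/mol above the minimum at the reactant end of the path; C2-N5 is 1.59 Å long (bond order 0.72), C2-C1 is 2.08 Å long (0.38).

How does each bond pace itself? For the new bond, C2-N5 reaches half of its change at 38% of the stretch of the path in which the bonds change. For the old one, C2-C1 reaches half of its change at 45% of that stretch. As to the sequence, the blind forecast that C2-N5 would change before C2-C1 along the path has the numbers leaning in its favour: they put C2-N5 ahead, though not by enough on every measure for a firm call.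

Then the place of the saddle point: the forecast that the transition state would be late does not hold: judged by how far the bond changes have come, the transition state is central.

The forecast that the path would run in two stages does not hold: along the path the bonds change in one stage.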